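Reading the groups off the drawing: `c1c(ccc2[nH]cc(c21)CC[C@H]1[N:5](CCc2ccccc12)C)OC.[Br:1][CH2:3]C=C>>C=C[CH2:3][N@@+:5]1(C)CCc2ccccc2[C@H]1CCc1c[nH]c2ccc(OC)cc12.[Br-:1]`

The substrate holds a six-membered ring fused to a benzene ring. N5 is a member of that ring and carries three carbons: a methyl group, a ring methylene and a ring methine. That methine bears a two-carbon chain joining it to a methoxy-bearing indole. On the other partner, C3 is a methylene with Br1 on one side and a vinyl group on the other.

The change drawn is a halide displacement at carbon by a tertiary amine.

Bond list: N5-C3 forms and C3-Br1 breaks, in the same step. In the product N5 carries four carbons and a formal positive charge, and Br1 is a bromide anion.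

Open questions for this step. How long are the two bonds at the transition state? What are their bond orders? Which partner gives up electrons? How high does the barrier lie?

Lengths come before anything else. The allyl bromide has C3-Br1 at 1.96 Å at the path's reactant end. The saddle point shows N5-C3 measuring 2.00 Å and C3-Br1 at 2.57 Å in the transition structure. The product has an N5-C3 distance of 1.52 Å at the product end.

Now the bond orders. Note for later: GFN2-xTB yielded the Wiberg bond orders and the charges. The optimised saddle point has N5-C3 with a bond order of 0.35 in the transition structure and C3-Br1 with a bond order of 0.44.

Which way does the electron density go between the partners? In the calculation, the substrate has given up charge at the saddle point, and the allyl bromide has taken up charge at the transition state.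

That leaves the height of the step.

Coordinates and energies come from a neural network potential, OrbMol v2.

Note for the energies: barriers start from the separate molecules, in gas-phase electronic energy, unless said otherwise. For this step the calculation arrives at a barrier that comes to 16.1 kcal/mol. One initial conformer stands behind the barrier. The potential was fitted to ωB97M-V in def2-TZVPD.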